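Take the step on the board today: `C[N+:4](=[CH2:1])[N-:8]C(=O)c1ccccc1.N#CC[C:9]#[CH:5]>>C[N:4]1[CH2:1][CH:5]=[C:9](CC#N)[N:8]1C(=O)c1ccccc1`. What strikes you if all you have is the structures? The forecaster thought the unsubstituted methylene carbon C1 would be the reactive end of the molecule.

The step drawn here, read from left to right, is a 1,3-dipolar cycloaddition of an azomethine imine to an alkyne. Partner A is `[CH2:1]=[N+:4](C)[N-:8]C(=O)c1ccccc1`, which bears C1, N4 and N8, and partner B is `[CH:5]#[C:9]CC#N`, which bears C5 and C9. Read the drawing with me, because everything that comes next starts from it. N4 carries a methyl group and the formal positive charge, and it is double-bonded to the methylene carbon C1. N8 carries the formal negative charge and the benzoyl group. C5 is the terminal alkyne carbon with its hydrogen, and C9 carries the cyanomethyl group. Two bonds form, C1-C5 and N8-C9. In the product the drawing shows C1-N4 as a single bond and C5-C9 as a double bond. The product, `CN1CC=C(CC#N)N1C(=O)c1ccccc1`, holds a five-membered ring.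

Now back to the forecaster, who had only this drawing. What did it make of the two ends of partner A? The forecaster mistook C1 for the more nucleophilic end, which in an azomethine imine is the terminal nitrogen, here N8. It reasoned that the terminal carbon C5 would be easy to approach, since its hydrogen could bend away. In the same mistaken ranking, the forecaster judged N8 to be the less nucleophilic end, because of its conjugation with the carbonyl. It also thought the size of the benzoyl group would count against N8. From that contrast the forecaster inferred a separate distance for each of the two forming bonds, and it expected both to stand far from their final lengths. The forecaster concluded that the transition state would be of the central type.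

And the height of the barrier? The forecaster judged the alkyne to be essentially unactivated, since the cyanomethyl group would withdraw by induction only. The forecaster reasoned that the open methylene end would keep partner A reactive all the same. It reasoned from that pairing to one figure for the barrier.

Now open the calculation and walk along the path. The path runs in one stage. What do the two new bonds look like? Take the bond between the carbons: the optimised path has C1-C5 at 1.51 Å at the product end of the path and C1-C5 at 2.16 Å at the transition state. The forecast of 2.20 Å for C1-C5 came out 0.04 Å too long, which counts as a hit. Take the bond to nitrogen: here the path has N8-C9 at 1.42 Å at the product end of the path and N8-C9 at 2.40 Å at the transition state. The forecast of 2.45 Å for N8-C9 came out 0.05 Å too long, which counts as a hit.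

Distances are one measure, and you will want a second one for the electrons. For that second measure, by bond order is meant the Wiberg bond order in the IAO basis, by charge the IAO charge, at B3LYP-D3(BJ)/def2-SVP. How far have the bonds come at the saddle point? The two new bonds show C1-C5 with a bond order of 0.34 at the transition state and N8-C9 with a bond order of 0.22. In the old framework you find C1-N4 with a bond order of 1.42 and C5-C9 with a bond order of 2.53. Put as progress, C1-C5 has covered 34% of the way to its product bond order. In the same way, N8-C9 has covered 21% of the way to its product bond order. On average the two forming bonds stand at 27% of their change in bond order. The blind forecast that the transition state would be central does not hold: this is an early transition state.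

Has charge moved between the molecules by then? Partner A has given up 0.04 e of charge at the transition state, and partner B has taken up 0.04 e of charge at the transition state. Look at N8 atom by atom: there you find a charge of -0.40 e on N8 at the reactant end of the path and a charge of -0.34 e on N8 at the transition state. At the other end of the chain, C1 shows a charge of -0.17 e on C1 at the reactant end of the path and a charge of -0.14 e on C1 at the transition state.

What about the frontier orbitals? Partner A brings the HOMO of partner A at -6.1 eV at B3LYP-D3(BJ)/def2-SVP and the LUMO of partner A at -1.9 eV at B3LYP-D3(BJ)/def2-SVP. Partner B brings the HOMO of partner B at -8.1 eV at B3LYP-D3(BJ)/def2-SVP and the LUMO of partner B at 0.0 eV at B3LYP-D3(BJ)/def2-SVP. Pair them both ways and you get this: the gap from the HOMO of partner A to the LUMO of partner B at B3LYP-D3(BJ)/def2-SVP, 6.2 eV, and the gap from the HOMO of partner B to the LUMO of partner A at B3LYP-D3(BJ)/def2-SVP, 6.2 eV, are about the same.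

That leaves the energies, so let us fix what they mean. For everything that comes now, the level is ωB97M-V/def2-TZVP//B3LYP-D3(BJ)/def2-SVP in the gas phase, the energies are given in electronic energy and a barrier is counted from the separated molecules, unless something else is named. What does the whole step deliver? The calculation arrives at a reaction energy of -63.7 kcal/mol in electronic energy between the separate, relaxed molecules of the two sides at ωB97M-V/def2-TZVP//B3LYP-D3(BJ)/def2-SVP in the gas phase.

What does the climb to the saddle point consist of? Split it into its parts: the 14.4 kcal/mol of electronic energy to distort partner A, the 10.1 kcal/mol of electronic energy to distort partner B and the electronic interaction energy of -19.7 kcal/mol between them add up to the barrier of 4.8 kcal/mol in electronic energy above the separated molecules at B3LYP-D3(BJ)/def2-SVP in the gas phase. Does a surrounding continuum change the picture? For one medium, going from the gas phase to the SMD (solvation model based on density) continuum model of toluene at B3LYP-D3(BJ)/def2-SVP, in electronic energy, raises the barrier, counted from the separated molecules, by 2.0 kcal/mol. For a second medium, going from the gas phase to the SMD (solvation model based on density) continuum model of acetonitrile at B3LYP-D3(BJ)/def2-SVP, in electronic energy, raises the barrier, counted from the separated molecules, by 3.0 kcal/mol.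

So how high is the barrier, method by method? One set of structures, the saddle point and the minima on both sides as optimised at B3LYP-D3(BJ)/def2-SVP, gives a barrier in electronic energy above the separated molecules in the gas phase of 4.8 kcal/mol at B3LYP-D3(BJ)/def2-SVP, 3.4 kcal/mol at B3LYP-D3(BJ)/6-31G(d), 4.1 kcal/mol at PBE0-D3(BJ)/def2-SVP, 7.0 kcal/mol at PBE0-D3(BJ)/def2-TZVP and 10.4 kcal/mol at ωB97M-V/def2-TZVP. The blind forecast of 16.0 kcal/mol for the barrier in electronic energy above the separated molecules at ωB97M-V/def2-TZVP//B3LYP-D3(BJ)/def2-SVP in the gas phase came out 5.6 kcal/mol too high.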